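`[Rh+2:1]<-1<-2<-3<-4(<-[cH]5[cH]1[cH]4[cH-]2[cH]35)(<-[n:3]1c(ccc(c1)NC(=O)c1ccc(S(=O)(N)=O)cc1)-c1occ[cH:5]1)[O:6]C(=[O:4])C(C)(C)C`

N3 stays on Rh1 on both sides of the step. The furan stays joined to the pyridine, and the amide and sulfonamide tail stays on the pyridine ring. I write the step down. `[Rh+2:1]<-1<-2<-3<-4(<-[cH]5[cH]1[cH]4[cH-]2[cH]35)(<-[n:3]1c(ccc(c1)NC(=O)c1ccc(S(=O)(N)=O)cc1)-c1occ[cH:5]1)[O:6]C(=[O:4])C(C)(C)C>>[Rh+2:1]<-1<-2<-3<-45(<-[cH]6[cH]1[cH]2[cH-]3[cH]46)(<-[n:3]1c(ccc(NC(=O)c2ccc(S(N)(=O)=O)cc2)c1)-c1[c:5]5cco1)<-[O:6]=C(C(C)(C)C)[OH:4]` The step is a carbon-hydrogen cleavage at rhodium in which a bound carboxylate takes the hydrogen. I note where my numbers come from. Behind the geometries and energies stands OrbMol v2, which is a neural network potential. In the starting complex Rh1 holds cyclopentadienyl and pivalate. O6 is the oxygen bonded to Rh1, and O4 is the carbonyl oxygen of the same pivalate. By the drawing, Rh1-C5 and H5-O4 form, and C5-H5 breaks. At the start C5 is within reach of Rh1, a contact that is not drawn. The whole is a cation with one charge, computed without a counterion.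

Given the drawing, the type of step and a note on the start, and no number, the forecaster took the metal for a cationic half-sandwich rhodium whose bare ring had no methyl groups to feed it electrons, and judged it quite electrophilic. It reasoned that N3 anchored the substrate and placed C5 against the metal, and that with C5 already touching Rh1 and the pivalate held by O6 alone, much of the cost had been paid in advance. It took O4 for a basic, well-placed internal base, helped by the electron-releasing tert-butyl group, and the electron-rich furan position for a ready donor whose hydrogen turned acidic once bound. From this it pictured an early-to-middle proton shuttle with a small barrier, with the remote amide and sulfonamide groups counting for little. For the end it weighed a strong rhodium-carbon bond in a metallacycle against a neutral acid held through its carbonyl oxygen, a weaker ligand than the carboxylate, and settled on a mildly downhill step. At the transition state it pictured Rh1-C5 already near its final length and C5-H5 well stretched, with the proton roughly midway to O4.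

Now the calculation, point by point. Rh1-C5 passes from 2.48 Å in the first minimum to 2.18 Å at the transition state and to 2.02 Å in the second minimum. For Rh1-C5 in the transition structure the guess was 2.14 Å, 0.04 Å too short. I follow the transfer next. C5-H5 is 1.08 Å in the first minimum and 1.29 Å at the saddle. On C5-H5 at the saddle the forecaster said 1.34 Å, which is 0.05 Å too long. At the transition state H5-O4 is 1.35 Å, in the second minimum 0.98 Å. At the saddle point the angle C5-H5-O4 comes to 170°. At the transition state the angle O6-Rh1-C5 comes to 98°. Rh1-O6 runs from 2.02 Å in the first minimum to 2.06 Å at the transition state and to 2.13 Å in the second minimum. Rh1-N3 comes to 2.10 Å at the saddle point, against 2.09 Å in the first minimum and 2.11 Å in the second minimum. The angle N3-Rh1-C5 is 79° at the saddle point and 79° in the second minimum.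

Now the energies. OrbMol v2 approximates ωB97M-V/def2-TZVPD, and a small network trained at this level on like steps corrected the electronic energies. I fix my baseline first. Gas-phase electronic energy is meant, counted from the first minimum. The calculation puts a saddle point 7.2 kcal/mol above the start on this path. The barrier rests on one initial conformer. On the barrier the forecaster named 9.0 kcal/mol, which is 1.8 kcal/mol too high. The barrier starts from the form with one free carboxylate arm, not from the chelate. Counted from the start, the final form is 10.4 kcal/mol lower. For the end minus the start the guess stood at -5.0 kcal/mol, 5.4 kcal/mol too high. The second minimum faces an activation barrier of 17.6 kcal/mol for the way back. The electronic energies contain no zero-point energy, while a hydrogen moves in this step. This is a single step of the cycle, from a complex taken as formed.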